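`COc1ccc([C-:9]([CH:6]=[CH2:8])[N+:4](C)=[CH2:2])cc1>>COc1ccc([C:9]2=[CH:6][CH2:8][CH2:2][N:4]2C)cc1`

`C[N+:4]([C-:9](c1ccccc1F)[CH:6]=[CH2:8])=[CH2:2]>>C[N:4]1[C:9](c2ccccc2F)=[CH:6][CH2:8][CH2:2]1`

As drawn, from left to right, either reaction is a 1,5-electrocyclisation of a C-vinyl azomethine ylide.

The single change between the two structures is the aryl group on C9: a 4-methoxyphenyl group in the 4-methoxyphenyl member, a 2-fluorophenyl group in the 2-fluorophenyl member. In the 4-methoxyphenyl member the methoxy group stands on the ring carbon opposite the one bonded to C9; in the 2-fluorophenyl member the fluorine stands on a ring carbon next to that one. The rest of the drawing is shared. Each reactant is an open chain with a formal positive charge on N4 and a formal negative charge on C9. N4 carries a methyl group, is doubly bonded to the methylene carbon C2 and singly bonded to C9. C9 also carries a vinyl group made of C6 and its methylene end C8. In both reactions the C2-C8 bond forms, and no bond breaks. N4-C2 drops to a single bond, C6-C8 drops to a single bond, and C9-C6 rises to a double bond. The aryl group sits on C9, one atom away from each end of the new bond: C6 stands between C9 and C8, N4 between C9 and C2. Each product is a neutral five-membered ring of one nitrogen and four carbons, with the methyl group on the nitrogen and the aryl group on a carbon of the ring's carbon-carbon double bond.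

All barriers here come from one level, B3LYP-D3(BJ)/def2-SVP, in the gas phase; which barrier is the lower is said only for gaps over 1.0 kcal/mol; a barrier means, for both members, the height above the reactant at its lowest located minimum; one set of geometries, from B3LYP-D3(BJ)/def2-SVP, serves both kinds of energy, and the harmonic frequencies come from there too; the free energies are for 298.15 K, each molecule taken as an ideal gas at 1 atm. In electronic energy the calculation gives 10.5 kcal/mol for the 4-methoxyphenyl member and 12.0 kcal/mol for the 2-fluorophenyl member, a gap of 1.5 kcal/mol with the 4-methoxyphenyl member as the lower. For the 4-methoxyphenyl member the barrier in free energy is 10.3 kcal/mol, for the 2-fluorophenyl member it is 11.7 kcal/mol; the 4-methoxyphenyl member's is the lower by 1.4 kcal/mol. From electronic energy to free energy the 4-methoxyphenyl member's barrier moves by -0.2 kcal/mol and the 2-fluorophenyl member's by -0.3 kcal/mol; the gap, the 2-fluorophenyl member's barrier less the 4-methoxyphenyl member's, goes from +1.5 kcal/mol to +1.4 kcal/mol: a move of 0.1 kcal/mol. For the 141 pairs counted in this class, which 99 reactions make up, 0.3 kcal/mol is the median size of a barrier's move and 0.3 kcal/mol that of a gap's; eight of ten gaps move by 0.5 kcal/mol or less; where the gap is called in electronic energy, in 72 pairs, the order holds in free energy in 69, turns in none and is too close to call in 3; the count takes in this pair too. Should a further pair of this class come up, the gap in electronic energy stands for the gap in free energy, give or take 0.5 kcal/mol in eight cases of ten; a barrier by itself moves by 0.3 kcal/mol in the median, no further than a gap (0.3 kcal/mol); how true the harmonic treatment is lies outside these numbers. For this pair the gap's move is 0.1 kcal/mol: within the 0.5 kcal/mol that covers eight cases of ten; the order of the two holds, with the 4-methoxyphenyl member the lower in electronic energy as in free energy.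

How often such an estimate holds was counted on some computed cases of the class; for further cases it may hold less often.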